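`COC(=O)[C:6](C#N)=[N+:4]=[N-:8].C[C:2]#[CH:9]`

On the diazo carbon C6 sit two groups, a methyl ester and a cyano group, and C6 bears no hydrogen. C6 is doubly bonded to N4, which carries a formal plus charge, and N8 at the end of the chain carries a formal minus charge. In the alkyne, propyne, C2 bears a methyl group and C9, the end of the chain, bears one hydrogen. The reaction as drawn is `COC(=O)[C:6](C#N)=[N+:4]=[N-:8].C[C:2]#[CH:9]>>COC(=O)[C@@:6]1(C#N)[N:4]=[N:8][CH:9]=[C:2]1C`.

The step drawn here, read from left to right, is a 1,3-dipolar cycloaddition of a diazo compound to an alkyne.

Which atoms of the two molecules meet? The diazo compound brings the two ends of its chain, C6 and N8, linked through N4. The alkyne brings C2 and C9, the two carbons of its triple bond. In the step drawn, C6 meets the methyl-bearing C2, and N8 meets the hydrogen-bearing C9.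

Which bonds change? Two new bonds form, C6-C2 and N8-C9. C6-N4 drops to a single bond, and C2-C9 drops to a double bond. The N4-N8 bond is drawn double on both sides of the arrow, and the formal charges on N4 and N8 are absent from the product as drawn. The ester, cyano and methyl groups are drawn unchanged on both sides.

What shape does the step pass through? At the saddle point the reacting atoms C6, C2, C9, N8 and N4 form a ring of five atoms, and the ester carbonyl group is s-trans to the reacting C6-N4 bond.

What is new in the product? It holds a new five-membered ring, in which C6 is a drawn stereocentre carrying the ester and cyano groups, C2 carries the methyl group and C9 its hydrogen.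

Counted from the separated molecules: electronic energies, gas phase, geometries from B3LYP-D3(BJ)/def2-SVP throughout. This step's barrier reads 23.7 kcal/mol at B3LYP/def2-SVP and 15.9 kcal/mol at B3LYP-D3(BJ)/def2-SVP, a move by -7.8 kcal/mol. The 226 steps of its class computed alike show -7.9 kcal/mol in the median for that change, eight of ten between -9.7 kcal/mol and -6.2 kcal/mol: this step lies inside that span. The barrier at B3LYP/def2-SVP with the class's median added came within 1.8 kcal/mol of the barrier at B3LYP-D3(BJ)/def2-SVP in eight of ten or more of these steps: allow for as much on a next step of the class. For this step the sum is 15.8 kcal/mol and the barrier at B3LYP-D3(BJ)/def2-SVP 15.9 kcal/mol: 0.1 kcal/mol apart, within the allowance.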